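`COC(=O)[CH:9]=[N+:4]=[N-:8].C/[CH:6]=[CH:5]/C=O`

Let us take this case from the bonds, you and I. Two bonds have to be made: C9-C5 forms, and N8-C6 forms. Nothing is broken outright. Here is the whole reaction with its labels: `COC(=O)[CH:9]=[N+:4]=[N-:8].C/[CH:6]=[CH:5]/C=O>>COC(=O)[C@@H:9]1[N:4]=[N:8][C@@H:6](C)[C@@H:5]1C=O`.

Look at the partners. In `COC(=O)[CH:9]=[N+:4]=[N-:8]` the atoms C9, N4 and N8 stand in a row; C9 carries the ester group and one hydrogen, N4 is drawn with a positive formal charge and N8 with a negative one. In `C/[CH:6]=[CH:5]/C=O` the double bond lies between C6, which carries the methyl group, and C5, which carries the aldehyde group. What does the product `COC(=O)[C@@H:9]1[N:4]=[N:8][C@@H:6](C)[C@@H:5]1C=O` show? A ring made of C9, N4, N8, C6 and C5. Inside it C9-N4 drops to a single bond and C5-C6 drops to a single bond, as drawn. The formal charges on the two nitrogen atoms are gone. At the transition state the reacting atoms form a ring of five atoms.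

So what is open? How high is the barrier? Where on the path does the transition state lie? And where does each of the two new bonds stand at a given point of the path?

Two conventions are needed now. For the bonds, by bond order is meant the Wiberg bond order in the IAO basis, by charge the IAO charge. For the energies, barriers are counted from the complex of the two partners; unless something else is named they are given in electronic energy, in the gas phase, at B3LYP-D3(BJ)/def2-SVP.

Start at the reactant end and look at the two gaps that must close, the one between C9 and C5 and the one between N8 and C6. In the calculation, 4% into the stretch of the path in which the bonds change, the electronic energy at B3LYP-D3(BJ)/def2-SVP in the gas phase stands at 9.8 kcal/mol above the complex of the two partners; C9-C5 is 2.70 Å long (bond order 0.05), N8-C6 is 2.51 Å long (0.07).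

Does the path pause anywhere on its way? As computed, the path runs in one stage.

Now move on to the region of the summit and keep your eye on the same two distances and their bond orders. There, 51% into the stretch of the path in which the bonds change, the electronic energy at B3LYP-D3(BJ)/def2-SVP in the gas phase stands at 22.4 kcal/mol above the complex of the two partners; C9-C5 is 2.19 Å long (bond order 0.40), N8-C6 is 2.02 Å long (0.47).

Where is the top itself? By the computed path, the transition state lies at 47% of the stretch of the path in which the bonds change. And how is that position to be judged? Here judged by how far the bond changes have come, the transition state is early.

Next, take each new bond by itself and ask how far along the path it gets to the midpoint of its own change. For the carbon-carbon bond, C9-C5 reaches half of its change at 57% of the stretch of the path in which the bonds change. For the nitrogen-carbon bond, N8-C6 reaches half of its change at 52% of that stretch.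

That leaves the height. The path's own summit amounts to a 22.6 kcal/mol barrier in electronic energy above the complex of the two partners at B3LYP-D3(BJ)/def2-SVP in the gas phase. On the same geometries the second level yields a 24.7 kcal/mol barrier in electronic energy above the complex of the two partners at ωB97M-V/def2-TZVP//B3LYP-D3(BJ)/def2-SVP in the gas phase.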